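`N[O:9][C:6](=O)[CH2:8][CH:1]=O`

Let us walk through this one as a class, and you keep your eyes on the atoms. Start with the ring in which the bonds change: it has four atoms, C1, C8, C6 and O9. In the reactant `N[O:9][C:6](=O)[CH2:8][CH:1]=O` three of its sides are already bonds. C1 is the aldehyde carbon, and it is joined to the methylene carbon C8. C8 is joined to the ester carbonyl carbon C6. C6 is joined to O9, the oxygen that carries the amino group. What is the fourth side? It is the open gap between O9 and C1.

Now look at the products, `O=[C:6]=[CH2:8]` and `N[O:9][CH:1]=O`. You can read the changes straight from the drawings. C1-O9 forms. C8-C1 breaks. C6-O9 breaks. C8-C6 rises to a double bond, and it stays in the ketene fragment with the carbonyl oxygen of C6. The aminooxy group has left one carbonyl carbon and arrived at the other, so the formyl group now hangs on O9.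

That leaves you with questions. Where on the path does the transition state lie? How high is the top? And where do the three changing single bonds stand at the points we visit?

Two conventions come in here, and then we go. For the energies, barriers are counted from the minimum at the reactant end of the path; unless something else is named they are given in electronic energy, in the gas phase, at B3LYP-D3(BJ)/def2-SVP. For the electronic bookkeeping, the charges are IAO charges and the bond orders are of Wiberg's kind, in the IAO basis.

Begin at the reactant end of the stretch. What do you look at there? Look at the open side of the ring, the distance from O9 to C1, and then at the two bonds that are to be given up. The calculation gives the following standing: at 1% of the stretch of the path in which the bonds change the electronic energy at B3LYP-D3(BJ)/def2-SVP in the gas phase is 17.2 kcal/mol above the minimum at the reactant end of the path, with C1-O9 at 2.21 Å (bond order 0.06), C8-C1 at 1.56 Å (0.93), C6-O9 at 1.37 Å (1.02).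

Next, move your attention along the path to the point where the energy has its maximum. Where is that? According to the calculation, the transition state lies at 51% of the stretch of the path in which the bonds change. By the same reckoning, judged by how far the bond changes have come, the transition state is central. As for the shape of the profile, the path runs in one stage.

Now look at the same three sides of the ring at this point, and read each length and each bond order against what you noted for the point near the start. The calculation finds that at 51% of the stretch of the path in which the bonds change the electronic energy at B3LYP-D3(BJ)/def2-SVP in the gas phase is 57.3 kcal/mol above the minimum at the reactant end of the path, with C1-O9 at 1.67 Å (bond order 0.54), C8-C1 at 2.17 Å (0.34), C6-O9 at 1.66 Å (0.55).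

How high is the top, then? On the path itself the calculation gives a 57.3 kcal/mol barrier in electronic energy above the minimum at the reactant end of the path at B3LYP-D3(BJ)/def2-SVP in the gas phase. On the same geometries, the second calculation gives a 60.8 kcal/mol barrier in electronic energy above the minimum at the reactant end of the path at ωB97M-V/def2-TZVP//B3LYP-D3(BJ)/def2-SVP in the gas phase.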